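The bonds to make and break stand in `CC(=O)OC[CH:7]=[O+:4][BH3-:5]>>CC(=O)OC[CH2:7][O:4][BH2:5]`: H5-C7 forms and B5-H5 breaks. As drawn, from left to right, this step is a hydride shift from boron to carbon in the Lewis adduct of a borane and a carbonyl compound. The left side is one molecule, `[BH3-:5][O+:4]=[CH:7]COC(C)=O`, the adduct of borane with acetoxyacetaldehyde, in which the aldehyde oxygen O4 is bonded to the boron B5. As drawn, O4 carries a positive formal charge and B5 a negative one. B5 holds three hydrogens, and H5 is one of them. C7 is the aldehyde carbon, double-bonded to O4. The right side is also one molecule, `[BH2:5][O:4][CH2:7]COC(C)=O`, an alkoxyborane derived from the acetate monoester of ethylene glycol. Two hydrogens remain on B5. C7-O4 drops to a single bond, and C7 is now a methylene carbon. O4 and B5 are drawn neutral on this side, with no formal charge on either atom. Energies, geometries and harmonic frequencies alike come from B3LYP-D3(BJ)/def2-SVP, gas phase; each reaction energy is the difference between the reactant and the product, each at its lowest located minimum: what the product side has, less what the reactant side has; in this class one molecule becomes another. For this step the calculation gives a reaction energy of -41.8 kcal/mol in electronic energy and of -38.8 kcal/mol with zero-point energy: its correction is +3.0 kcal/mol. The correction is a change in zero-point energy, the energy that every vibration keeps even at absolute zero: as many molecules leave as entered, and what changes is how stiff the vibrations are. Across all classes, over 14,077 computed steps in which one molecule becomes another (none larger than 26 non-hydrogen atoms), the correction has a median of 0.0 kcal/mol, and four in five lie between -0.9 kcal/mol and +1.8 kcal/mol; for a step whose class is not counted, that gives: the electronic reaction energy as it stands, margin 1.8 kcal/mol. Counting this class alone, 253 steps give a median correction of +2.6 kcal/mol, four in five between +2.1 kcal/mol and +2.8 kcal/mol; this step lies over that range. For a further step of the class: add 2.6 kcal/mol to its electronic reaction energy to obtain the one with zero-point energy; margin 0.5 kcal/mol, that range's farthest reach from its median; such a margin covers the correction alone and says nothing of how accurate either reaction energy is. Here the rule by the count of molecules leaves -41.8 kcal/mol as it stands, and the calculation gives -38.8 kcal/mol: a gap of 3.0 kcal/mol, outside that rule's margin of 1.8 kcal/mol. The class's rule, worked likewise: -41.8 kcal/mol plus 2.6 kcal/mol gives -39.2 kcal/mol, 0.4 kcal/mol from the computed -38.8 kcal/mol, inside the class's margin of 0.5 kcal/mol; the nearer estimate is the class's; since the class's margin is the longer side of the class's range, a step beyond the end nearer the median can still lie inside that margin.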